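`[F:6][C:8][F:4].CC(C)C(C)(C)[C:3]#[CH:9]>>CC(C)C(C)(C)[C:3]1=[CH:9][C:8]1([F:6])[F:4]`

`[F:6][C:8][F:4].CC(C)(c1cccc(F)c1)[C:3]#[CH:9]>>CC(C)(c1cccc(F)c1)[C:3]1=[CH:9][C:8]1([F:6])[F:4]`

One class holds both reactions shown: taken from left to right as drawn, either one is an addition of a singlet carbene to an alkyne (a cyclopropene forms).

Both reactions begin from the same carbene, whose carbon C8 carries the two fluorine atoms F4 and F6 and nothing else. Its partner on the left-hand side is in each case a terminal alkyne: a triple bond joins C3 to C9, and C9 carries the one alkyne hydrogen. The right-hand side of each reaction is a single molecule. That molecule contains a ring of three carbon atoms. C3, C8 and C9 are the atoms of this ring, and for the isopropyl member and the 3-fluorophenyl member alike the account of the bonds is the same. C8-C9 forms and C8-C3 forms, so the right-hand side has two bonds that the left-hand side has not. C9-C3 drops from a triple to a double bond, and no bond between two atoms is gone entirely. C8 ends as the ring carbon that bears both fluorine atoms.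

The two members differ in one group. C3 is bonded, on both sides of each reaction, to a carbon that also bears two methyl groups. The fourth substituent of that carbon is the changed group: an isopropyl group in the isopropyl member, a 3-fluorophenyl group in the 3-fluorophenyl member. The changed group therefore stands on none of the atoms C3, C8 and C9, but on the carbon next to C3, on the left-hand and the right-hand side alike.

One definition serves both members: right-hand side less left-hand side, taken between the separate, relaxed molecules of the two sides; reactants and products keep the structures optimised at B3LYP-D3(BJ)/def2-SVP, where their harmonic frequencies are computed as well; which member has the lower, that is the more negative, reaction energy is said only for differences above 1.0 kcal/mol; what is compared throughout is the reaction energy at B3LYP-D3(BJ)/def2-SVP in the gas phase; free energy is meant at 298.15 K, with each molecule as an ideal gas at 1 atm; a product that is one molecule has less free motion than the two reactants had, and only the free energy counts that loss of entropy.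

In electronic energy, -59.0 kcal/mol is computed as the reaction energy of the isopropyl member, -57.8 kcal/mol as that of the 3-fluorophenyl member; the isopropyl member's reaction energy is the lower of the two, by 1.2 kcal/mol.

In free energy the reaction energy of the isopropyl member is -43.1 kcal/mol and that of the 3-fluorophenyl member -42.0 kcal/mol: a difference of 1.1 kcal/mol, and the isopropyl member lies lower.

Run the 3-fluorophenyl member's reaction forwards and the isopropyl member's backwards, on paper: the energy of that exchange is the 3-fluorophenyl member's reaction energy less the isopropyl member's.

As the kind of energy changes, the isopropyl member's reaction energy shifts by +15.9 kcal/mol, the 3-fluorophenyl member's by +15.8 kcal/mol; that takes the difference from +1.2 kcal/mol to +1.1 kcal/mol: a change of 0.1 kcal/mol.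

Within the class (249 counted pairs from 147 reactions), 0.4 kcal/mol is the median size of a difference's change, 15.8 kcal/mol that of a reaction energy's shift; in eight pairs out of ten the change is 0.8 kcal/mol or less; a lower member is named in electronic energy in 101 pairs; in free energy that member stays lower in 63, gives way in none, and the call is too close in 38; this pair was itself counted for the class.

Looking ahead to the next pair of this class, carry the difference in electronic energy over unchanged; eight times out of ten the difference in free energy lies within 0.8 kcal/mol of that; the lower member stays the lower in 63 of 101 pairs that can be ranked; a difference changes by 0.4 kcal/mol in the median, a reaction energy on its own shifts by 15.8 kcal/mol: at least twice as much; what is measured is the change of the kind of energy, not the error of the harmonic treatment.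

In this pair the difference changes by 0.1 kcal/mol, within the rule's 0.8 kcal/mol; in electronic energy as in free energy, the lower reaction energy belongs to the isopropyl member.

How often such an estimate holds was counted on some computed cases of the class; for further cases it may hold less often.

B3LYP-D3(BJ)/def2-SVP puts the electronic reaction energies too low: on the same geometries ωB97M-V/def2-TZVP gives -51.3 kcal/mol for the isopropyl member and -51.0 kcal/mol for the 3-fluorophenyl member.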